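`FC(F)(F)[C:5]#[N+:7][O-:3].O=C1C=CC(=O)N1C[CH:8]=[CH2:2]`

The first thing to catch the eye in this drawing is the trifluoromethyl group on C5: `FC(F)(F)[C:5]#[N+:7][O-:3].O=C1C=CC(=O)N1C[CH:8]=[CH2:2]>>O=C1C=CC(=O)N1C[C@@H:8]1[O:3][N:7]=[C:5](C(F)(F)F)[CH2:2]1`. As drawn, from left to right, this step is a 1,3-dipolar cycloaddition of a nitrile oxide to an alkene. Partner A is `[O-:3][N+:7]#[C:5]C(F)(F)F`, which bears O3, C5 and N7, and partner B is `[CH2:2]=[CH:8]CN1C(=O)C=CC1=O`, which bears C2 and C8.

Reading the structures, partner A has C5 triple-bonded to N7, with a formal plus charge on N7 and a formal minus charge on O3. Partner B has its double bond between C2 and C8. C2 is the bare methylene end. C8 is the internal carbon, and it carries the saturated carbon that leads to the imide nitrogen. On the product side, C5 is joined to C2 and O3 is joined to C8. Two bonds form, C5-C2 and O3-C8, and a five-membered ring closes through O3, N7, C5, C2 and C8. C5-N7 is drawn triple on the left and double on the right, while C2-C8 is drawn double on the left and single on the right. The imide ring is drawn the same on both sides.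

The forecaster reasoned that the trifluoromethyl group would pull electron density out of partner A and make C5 distinctly electrophilic. It thought the alkene of partner B would behave roughly like a plain terminal alkene, with the imide ring too remote to conjugate with C8 or C2. The forecaster judged that the main interaction would be the alkene giving electrons to partner A. It expected the largest orbital coefficient of the alkene to sit on C2. The forecaster concluded that C5-C2 should be clearly shorter than O3-C8 at the transition state. A well-matched pairing of this kind should have a barrier lower than that of an alkyl nitrile oxide. The transition state should come early, with both forming bonds still long. It guessed one figure for the barrier and one for each of the two forming bonds.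

Now to the calculation: the path runs in one stage. The optimised structure of the saddle point has C5-C2 at 2.15 Å at the transition state. The forecast of 2.15 Å for C5-C2 was exactly right, which counts as a hit. Turning to the carbon-oxygen bond, the calculation has O3-C8 at 2.54 Å. The forecast of 2.40 Å for O3-C8 was 0.14 Å too short, which counts as a hit. In the finished ring the same two bonds stand with C5-C2 at 1.51 Å at the product end of the path and O3-C8 at 1.46 Å.

Lengths alone tell a bench chemist only part of the story, so the bonding comes next. The charges are IAO charges and the bond orders are of Wiberg's kind, in the IAO basis, at B3LYP-D3(BJ)/def2-SVP. The two new bonds appear as C5-C2 with a bond order of 0.31 at the transition state and O3-C8 with a bond order of 0.19. The bonds of the two partners stand as C5-N7 with a bond order of 2.09, C2-C8 with a bond order of 1.66 and O3-N7 with a bond order of 1.44. Counted against the whole path, C5-C2 has made 31% of its change in bond order, and O3-C8 has made 20% of its change in bond order. The two forming bonds have made 26% of their change in bond order on average. How far along the path is the saddle point? The blind forecast that the transition state would be early holds: the saddle point is early. Charge moves between the molecules as well: partner A has taken up 0.07 e of charge at the transition state, and partner B has given up 0.07 e of charge at the transition state.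

That leaves the energy of the step. Unless the sentence names something else, read every energy as electronic energy at ωB97M-V/def2-TZVP on geometries from B3LYP-D3(BJ)/def2-SVP in the gas phase and every barrier as measured from the complex of the two partners. For the whole step the calculation has a reaction energy of -52.5 kcal/mol at ωB97M-V/def2-TZVP//B3LYP-D3(BJ)/def2-SVP in the gas phase, in electronic energy, between the minima at the two ends of the path. To reach the saddle point, both partners have to change shape and then interact. The 17.3 kcal/mol of electronic energy to distort partner A, the 3.9 kcal/mol of electronic energy to distort partner B and the electronic interaction energy of -17.6 kcal/mol between them add up to the barrier of 3.6 kcal/mol in electronic energy above the separated molecules at B3LYP-D3(BJ)/def2-SVP in the gas phase. Of the two partners, the electronic distortion energy of partner A at B3LYP-D3(BJ)/def2-SVP in the gas phase, 17.3 kcal/mol, is larger than that of partner B, 3.9 kcal/mol. The figure to plan around comes last, and the calculation gives a barrier of 15.5 kcal/mol at ωB97M-V/def2-TZVP//B3LYP-D3(BJ)/def2-SVP in the gas phase, in electronic energy, above the complex of the two partners. The blind forecast of 11.0 kcal/mol for the barrier in electronic energy above the complex of the two partners at ωB97M-V/def2-TZVP//B3LYP-D3(BJ)/def2-SVP in the gas phase was 4.5 kcal/mol too low.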